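The reactant end of the path holds two molecules with no bond between them. One is the diazo compound `C[CH:4]=[N+:3]=[N-:2]`, the other the alkene `CS(=O)(=O)[C:6](C)=[CH2:7]`, and the whole step is drawn as `C[CH:4]=[N+:3]=[N-:2].CS(=O)(=O)[C:6](C)=[CH2:7]>>CS(=O)(=O)[C@@:6]1(C)[N:2]=[N:3][C@@H:4](C)[CH2:7]1`. The step drawn here, read from left to right, is a 1,3-dipolar cycloaddition of a diazo compound to an alkene. In the diazo compound, C4 carries a methyl group and one hydrogen and is doubly bonded to N3; N3 bears the formal positive charge and is doubly bonded to the terminal N2, which bears the formal negative charge. In the alkene, C6 carries a methyl group and the sulfonyl group, whose sulfur holds two oxygens and a further methyl group, while C7 is the methylene end of the double bond C7-C6. Two bonds form, C4-C7 and N2-C6, so C4 and N2, the two ends of the chain of C4, N3 and N2, each gain a bond to one alkene carbon. N3 takes no new bond. As drawn, C4-N3 drops to a single bond and C7-C6 drops to a single bond. The product `C[C@H:4]1[CH2:7][C@@:6](C)(S(C)(=O)=O)[N:2]=[N:3]1` holds a ring of five atoms with a nitrogen-nitrogen double bond in it. In that structure C6 bears the sulfonyl group, a methyl group, N2 and C7, and C4 bears a methyl group, one hydrogen, N3 and C7; both are drawn as stereocentres.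

Energies are given in electronic energy at B3LYP-D3(BJ)/def2-SVP in the gas phase and a barrier is counted from the complex of the two partners, unless something else is named. The bond orders are of Wiberg's kind, in the IAO basis. The pairs of atoms to watch along the path are C4 with C7 and N2 with C6. Once 2% of the stretch of the path in which the bonds change lies behind, the electronic energy at B3LYP-D3(BJ)/def2-SVP in the gas phase has come to 4.8 kcal/mol above the complex of the two partners; C4-C7 measures 2.67 Å (bond order 0.07), N2-C6 measures 2.71 Å (0.05). Where does the transition state lie? The transition state comes at 35% of the stretch of the path in which the bonds change. How high is that saddle point? The calculation finds an 11.2 kcal/mol barrier in electronic energy above the complex of the two partners at B3LYP-D3(BJ)/def2-SVP in the gas phase. Beside it stands a 12.8 kcal/mol barrier in electronic energy above the complex of the two partners at ωB97M-V/def2-TZVP//B3LYP-D3(BJ)/def2-SVP in the gas phase. How far have the bond changes come at the saddle point? Judged by how far the bond changes have come at the transition state, 29% on average (under 40% early, over 60% late), the transition state is early; the per cent of the stretch says where it lies on the way, which is another measure. The path runs in one stage. Then C4-C7 and N2-C6 are the bonds to look at again. Once 97% of the stretch of the path in which the bonds change lies behind, the electronic energy at B3LYP-D3(BJ)/def2-SVP in the gas phase has come to 26.5 kcal/mol below the complex of the two partners; C4-C7 measures 1.56 Å (bond order 0.97), N2-C6 measures 1.67 Å (0.86). The path goes on beyond the point at 97% of that stretch: the energy there is still 6.8 kcal/mol above the minimum at the product end of the path. The whole step shows a reaction energy that comes to -33.3 kcal/mol in electronic energy between the minima at the two ends of the path at B3LYP-D3(BJ)/def2-SVP in the gas phase.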